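`C[c:5]1[cH:8][cH:1]c(=O)o[cH:2]1.c1ccc([C:7]#[CH:3])nc1`

Each member of this series pairs one pyrone, `C[c:5]1[cH:8][cH:1]c(=O)o[cH:2]1`, with a terminal alkyne, and the groups beside the reacting atoms can be read directly from the drawings. On the pyrone, C1 stands next to the lactone carbonyl carbon, and C2 stands next to the ring oxygen. C2 also neighbours C5, which bears the methyl group. C8 lies between C1 and C5 and takes part in no new bond. On the alkyne, C3 bears only a hydrogen, and C7 bears the group that varies. The reaction of the 2-pyridyl member is drawn as `C[c:5]1[cH:8][cH:1]c(=O)o[cH:2]1.c1ccc([C:7]#[CH:3])nc1>>C[C:5]1=[CH:8][C@H:1]2C(=O)O[C@@H:2]1[C:7](c1ccccn1)=[CH:3]2`. Two bonds form, C1-C3 and C2-C7, and the two alkyne carbons become a bridge between C1 and C2. The product is a bridged bicyclic lactone that keeps the carbonyl group and the ring oxygen, with double bonds drawn at C8-C5 and C3-C7.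

What differs sits on C7, the alkyne carbon that is to bond to C2. The dimethoxyboryl group joins C7 through boron, which carries two methoxy groups. The tert-butyl group joins C7 through a saturated carbon carrying three methyl groups. The 2-pyridyl and 4-nitrophenyl groups join C7 through a ring carbon. Both of these bring a six-membered ring: the pyridyl nitrogen stands beside the point of attachment, and the nitro group stands opposite it. The series falls into two pairs, one attached through a ring carbon and one through an atom outside any ring.

The forecaster reasoned that the barrier would depend largely on how well the group on C7 would lower the acceptor level of the alkyne and polarize its triple bond. The forecaster expected that the empty p orbital on boron would conjugate directly with the triple bond, and it judged that the dimethoxyboryl member would have the lowest barrier. The forecaster judged that the 4-nitrophenyl group would activate the alkyne through its ring less directly than boron, and it expected that this member would come second. The 2-pyridyl group was thought to be a weaker acceptor than the nitro-bearing ring, and it should give a slightly higher barrier. The tert-butyl group should neither conjugate nor withdraw electrons, and it should give the highest barrier of the four.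

What remains is how high the four barriers stand. For these energies, the level is ωB97M-V/def2-TZVP//B3LYP-D3(BJ)/def2-SVP in the gas phase and the energies are given in electronic energy, unless something else is named; a barrier is counted from the separated molecules. The blind forecast that the barriers would rise in the order the dimethoxyboryl member, the 4-nitrophenyl member, the 2-pyridyl member and the tert-butyl member does not hold: in rising order of the barrier in electronic energy above the separated molecules at ωB97M-V/def2-TZVP//B3LYP-D3(BJ)/def2-SVP in the gas phase: the dimethoxyboryl member, 19.0 kcal/mol, and the 2-pyridyl member, 19.6 kcal/mol, about the same; the 4-nitrophenyl member, 22.6 kcal/mol; the tert-butyl member, 23.7 kcal/mol. The series spans a range of 4.7 kcal/mol between the lowest and the highest value of the barrier in electronic energy above the separated molecules at ωB97M-V/def2-TZVP//B3LYP-D3(BJ)/def2-SVP in the gas phase in the series.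

Which other quantity moves from member to member with that barrier? The reaction energy comes up for inspection here. In rising order of the reaction energy in electronic energy between the separate, relaxed molecules of the two sides at ωB97M-V/def2-TZVP//B3LYP-D3(BJ)/def2-SVP in the gas phase: the 2-pyridyl member, -44.9 kcal/mol; the tert-butyl member, -41.2 kcal/mol, and the 4-nitrophenyl member, -41.0 kcal/mol, about the same; the dimethoxyboryl member, -37.0 kcal/mol. Does the reaction energy go along with the barrier here? Among the four members, in two of the four pairs that differ in both, the lower barrier in electronic energy above the separated molecules at ωB97M-V/def2-TZVP//B3LYP-D3(BJ)/def2-SVP in the gas phase goes with the lower reaction energy between the separate, relaxed molecules of the two sides, in the other two with the higher: the two do not go one way together; in one further pair the barrier differs though the reaction energy does not.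

The two forming bonds at the transition state offer a further place to look. Take C1-C3, the bond to the carbon next to the lactone carbonyl. In rising order of the length of C1-C3 at the transition state: the dimethoxyboryl member, 2.08 Å, and the 4-nitrophenyl member, 2.09 Å, about the same; the tert-butyl member, 2.23 Å; the 2-pyridyl member, 2.28 Å. And does that distance go along with the barrier? Among the four members, in two of the four pairs that differ in both, the lower barrier in electronic energy above the separated molecules at ωB97M-V/def2-TZVP//B3LYP-D3(BJ)/def2-SVP in the gas phase goes with the shorter C1-C3 distance at the transition state, in the other two with the longer: the two do not go one way together; in one further pair the barrier differs though that distance does not.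

Now C2-C7, the bond to the carbon next to the ring oxygen. In rising order of the length of C2-C7 at the transition state: the 2-pyridyl member, 2.20 Å; the tert-butyl member, 2.27 Å; the dimethoxyboryl member, 2.31 Å; the 4-nitrophenyl member, 2.35 Å. And the C2-C7 distance, does it go along with the barrier? Among the four members, in three of the five pairs that differ in both, the lower barrier in electronic energy above the separated molecules at ωB97M-V/def2-TZVP//B3LYP-D3(BJ)/def2-SVP in the gas phase goes with the shorter C2-C7 distance at the transition state, in the other two with the longer: the two do not go one way together.

A second measure of a forming bond comes next. Here, by bond order is meant the Wiberg bond order in the IAO basis, at B3LYP-D3(BJ)/def2-SVP. In rising order of the share of its change in bond order that C1-C3 has made at the transition state: the 2-pyridyl member, 31%, and the tert-butyl member, 33%, about the same; the 4-nitrophenyl member, 41%, and the dimethoxyboryl member, 42%, about the same. For C2-C7 the shares come member by member. C2-C7 has made 34% of its change in bond order at the transition state of the 2-pyridyl member, and C2-C7 has made 31% of its change in bond order at the transition state of the dimethoxyboryl member. C2-C7 has made 27% of its change in bond order at the transition state of the 4-nitrophenyl member, and C2-C7 has made 33% of its change in bond order at the transition state of the tert-butyl member.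

Two members can be read on their own terms. At the transition state of the 2-pyridyl member, C2-C7 and C1-C3 are about equally far along, and at the transition state of the tert-butyl member, C1-C3 and C2-C7 are about equally far along. Within a single member the two distances can also be set side by side, and C1-C3 at the transition state of the dimethoxyboryl member, 2.08 Å, is shorter than C2-C7, 2.31 Å, while C1-C3 at the transition state of the 4-nitrophenyl member, 2.09 Å, is shorter than C2-C7, 2.35 Å. The transition state is early in all four members.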